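Which number is the barrier of this step, if one saddle point can be quoted in several ways?

Let us go slowly, and start with the bonds to be made and broken in the drawing, `c1cncc([C:4]2([N+:8](=[O:6])[O-:1])CC[CH2:3]2)c1>>[O:6]=[N:8][OH:1].c1cncc([C:4]2=[CH:3]CC2)c1`. H3-O1 forms, H3-C3 breaks and C4-N8 breaks. C3-C4 rises to a double bond. The reactant holds a four-membered carbon ring. C4 in that ring carries the nitro group and the pyridine ring, and its neighbour C3 gives up H3 to O1 of the nitro group.

The step drawn here, read from left to right, is a five-centre loss of nitrous acid from a nitroalkane.

How high is the saddle point on the way to these products? Does that height stay put when we change the kind of energy we quote? And from which point do we start counting?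

For what comes next, energies are given in electronic energy at ωB97M-V/def2-TZVP//B3LYP-D3(BJ)/def2-SVP in the gas phase and a barrier is counted from the reactant at its lowest located minimum, unless something else is named. The calculation finds a barrier that comes to 46.7 kcal/mol above the reactant at its lowest located minimum, in electronic energy at ωB97M-V/def2-TZVP//B3LYP-D3(BJ)/def2-SVP in the gas phase.

Now walk through the kinds of energy. With zero-point energy counted in, the step shows a barrier that comes to 41.6 kcal/mol above the reactant at its lowest located minimum, in electronic energy with zero-point energy at ωB97M-V/def2-TZVP//B3LYP-D3(BJ)/def2-SVP in the gas phase. Enthalpy brings a barrier that comes to 41.9 kcal/mol above the reactant at its lowest located minimum, in enthalpy at ωB97M-V/def2-TZVP//B3LYP-D3(BJ)/def2-SVP in the gas phase.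

The next kind of energy is the one that enters the rate of a step, taken as the difference between the transition state and the reactant. Here we meet a barrier that comes to 41.6 kcal/mol above the reactant at its lowest located minimum, in free energy (harmonic, 1 atm) at ωB97M-V/def2-TZVP//B3LYP-D3(BJ)/def2-SVP in the gas phase. Measured as a shift, the barrier, counted from the reactant at its lowest located minimum, falls by 5.1 kcal/mol when free energy (harmonic, 1 atm) takes the place of electronic energy at B3LYP-D3(BJ)/def2-SVP in the gas phase. Treating the low modes differently brings a barrier that comes to 41.3 kcal/mol above the reactant at its lowest located minimum, in free energy (low modes after Grimme, 1 atm) at ωB97M-V/def2-TZVP//B3LYP-D3(BJ)/def2-SVP in the gas phase.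

The standard state comes next. Changing it gives a barrier that comes to 41.6 kcal/mol above the reactant at its lowest located minimum, in free energy (harmonic, 1 M) at ωB97M-V/def2-TZVP//B3LYP-D3(BJ)/def2-SVP in the gas phase. With both changes in place, the step has a barrier that comes to 41.3 kcal/mol above the reactant at its lowest located minimum, in free energy (low modes after Grimme, 1 M) at ωB97M-V/def2-TZVP//B3LYP-D3(BJ)/def2-SVP in the gas phase.

Now the starting point. One molecule goes in here. The minimum at the reactant end of the path is a starting point of its own. Counted from there, the calculation arrives at a barrier that comes to 46.7 kcal/mol above the minimum at the reactant end of the path, in electronic energy at ωB97M-V/def2-TZVP//B3LYP-D3(BJ)/def2-SVP in the gas phase.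

Where does the step lead?

The step has a reaction energy that comes to 15.7 kcal/mol between the minima at the two ends of the path, in electronic energy at ωB97M-V/def2-TZVP//B3LYP-D3(BJ)/def2-SVP in the gas phase.

The step shows a reaction energy that comes to 17.9 kcal/mol between the minima at the two ends of the path, in electronic energy at B3LYP-D3(BJ)/def2-SVP in the gas phase.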